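At the reactant end of the path stand two molecules, and the reaction as drawn is `C[S@@:5](=O)C1CC1.C1CC1[C:1](=[O:2])[O:6][OH:3]>>C[S@@:5](=O)(C1CC1)=[O:3].C1CC1[C:1]([OH:2])=[O:6]`. In `C[S@@:5](=O)C1CC1` the sulfur S5 carries a methyl group, a three-membered carbon ring and one oxygen. In `[O:2]=[C:1]([O:6][OH:3])C1CC1` a three-membered carbon ring of the same kind stands on the carbonyl carbon C1. C1 holds O2 by a double bond and O6 by a single bond, O6 is bonded to O3, and O3 is bonded to H3. Two bonds form, S5-O3 and H3-O2, and two break, O3-H3 and O3-O6. O3 passes from the peracid to S5, and H3 moves from O3 to O2 within the same molecule. O6-C1 rises to a double bond and C1-O2 drops to a single bond, and the drawing ends with `CS(=O)(=O)C1CC1` and `O=C(O)C1CC1`.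

As drawn, from left to right, this step is an oxidation of a sulfoxide to a sulfone by a peracid. The barrier is computed for the neutral sulfoxide and the neutral peracid in the gas phase, so it gives no rate, and this step alone does not show how a sulfoxide compares with its sulfide.

Following these atoms calls for two conventions. The level is B3LYP-D3(BJ)/def2-SVP in the gas phase, the energies are given in electronic energy and a barrier is counted from the complex of the two partners, unless something else is named. By bond order is meant the Wiberg bond order in the IAO basis. Look at S5 and O3, and at the two bonds that O3 carries: the point at 3% of the stretch of the path in which the bonds change has an electronic energy at B3LYP-D3(BJ)/def2-SVP in the gas phase of 6.8 kcal/mol above the complex of the two partners, with 2.44 Å for S5-O3 (bond order 0.09), 1.76 Å for H3-O2 (0.09), 0.99 Å for O3-H3 (0.75), 1.49 Å for O3-O6 (0.87).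

Where does the transition state lie? 33% of the stretch of the path in which the bonds change lies before the transition state. Early or late is judged here by the bond orders: on average the four forming and breaking bonds have come 22% of their way at the transition state (early under 40%, late over 60%), which makes it early; the place on the way, in per cent of the stretch, is a second measure.

How high is the transition state? The climb comes out as a barrier of 11.3 kcal/mol in electronic energy above the complex of the two partners at B3LYP-D3(BJ)/def2-SVP in the gas phase. Beside it stands a barrier of 20.8 kcal/mol in electronic energy above the complex of the two partners at ωB97M-V/def2-TZVP//B3LYP-D3(BJ)/def2-SVP in the gas phase.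

Do the four bonds change together or one after the other? Along the path O3-O6 changes before S5-O3, and along the path S5-O3 changes before H3-O2. Along the path the bonds change in one stage.

At which points do O3-O6 and S5-O3 reach the middle of their change? O3-O6 reaches half of its change at 38% of the stretch of the path in which the bonds change, and S5-O3 reaches half of its change at 58% of that stretch.

Which has moved further at the transition state, O3-O6 or S5-O3? O3-O6 is further along than S5-O3 at the transition state.

Which of the two bonds of O3 has come further at the transition state? At the transition state, O3-H3 is less advanced than O3-O6.

And what of H3, the atom that moves between O3 and O2? Along the path H3-O2 and O3-H3 change together.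

The bonds to read now are H3-O2 and O3-H3, beside S5-O3 and O3-O6: the point at 75% of the stretch of the path in which the bonds change has an electronic energy at B3LYP-D3(BJ)/def2-SVP in the gas phase of 1.0 kcal/mol below the complex of the two partners, with 1.78 Å for S5-O3 (bond order 0.72), 1.56 Å for H3-O2 (0.24), 1.08 Å for O3-H3 (0.61), 2.17 Å for O3-O6 (0.13). At 75% of that stretch the path is not yet at its end: the energy there lies 64.4 kcal/mol above the minimum at the product end of the path. The calculation gives a reaction energy that comes to -65.4 kcal/mol in electronic energy between the minima at the two ends of the path at B3LYP-D3(BJ)/def2-SVP in the gas phase. A basis as small as def2-SVP describes oxidised sulfur poorly. On the same geometries the more reliable ωB97M-V/def2-TZVP gives this step a reaction energy of -79.3 kcal/mol.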